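In `C[CH:1]=[O:4]` the carbonyl carbon C1 bears a methyl group and one hydrogen and is doubly bonded to O4. In `C[CH2:3][NH:8]N` the carbon C3 carries a methyl group and the hydrogen H3, and its neighbour N8 carries the hydrogen H8 and an amino group. The products are `C/[CH:3]=[N:8]\N` and `C[CH2:1][OH:4]`, so two hydrogen atoms pass from one molecule to the other. H3-C3 breaks and C1-H3 forms. H8-N8 breaks and O4-H8 forms. Between the two donor atoms, C3-N8 rises to a double bond. In the carbonyl partner, C1-O4 drops to a single bond. At the saddle point the reacting atoms C1, O4, H8, N8, C3 and H3 form a ring of six atoms, and both hydrogen atoms are handed over in the same step.

The count of bonds on the two sides is the same as drawn: a carbon-hydrogen and a nitrogen-hydrogen bond are given up, a carbon-hydrogen and an oxygen-hydrogen bond are made, and one double bond is exchanged for another. How high does the saddle point lie above the two molecules? How does the answer depend on the level at which the energy is evaluated? What does the step give back overall? For the energies a convention is needed: the level is B3LYP-D3(BJ)/def2-SVP in the gas phase and the energies are given in electronic energy, unless something else is named; a barrier is counted from the separated molecules. The saddle point and the minima on both sides were optimised at that level, and every other level is a single point on those structures.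

As for the height of the saddle point, keeping the structures of the saddle point and of the minima on both sides as B3LYP-D3(BJ)/def2-SVP gave them, the barrier in electronic energy above the separated molecules in the gas phase is 23.5 kcal/mol at B3LYP-D3(BJ)/def2-SVP, 32.4 kcal/mol at M06-2X/def2-TZVP and 33.3 kcal/mol at ωB97M-V/def2-TZVP.

The energy balance of the step is treated in the same order of levels. The geometry's own level yields a reaction energy of -0.9 kcal/mol in electronic energy between the separate, relaxed molecules of the two sides at B3LYP-D3(BJ)/def2-SVP in the gas phase. The next single points come out as a reaction energy of -2.1 kcal/mol in electronic energy between the separate, relaxed molecules of the two sides at M06-2X/def2-TZVP//B3LYP-D3(BJ)/def2-SVP in the gas phase. The remaining calculation finds a reaction energy of -0.4 kcal/mol in electronic energy between the separate, relaxed molecules of the two sides at ωB97M-V/def2-TZVP//B3LYP-D3(BJ)/def2-SVP in the gas phase.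

What remains is the shift of the barrier against the geometry's own level. In electronic energy in the gas phase, the change from B3LYP-D3(BJ)/def2-SVP to M06-2X/def2-TZVP//B3LYP-D3(BJ)/def2-SVP raises the barrier, counted from the separated molecules, by 8.9 kcal/mol. In electronic energy in the gas phase, the change from B3LYP-D3(BJ)/def2-SVP to ωB97M-V/def2-TZVP//B3LYP-D3(BJ)/def2-SVP raises the barrier, counted from the separated molecules, by 9.8 kcal/mol.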